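What has to be looked at before anything can be claimed? The reaction as drawn: `Fc1ccc(/[C:9](C)=[NH+:8]/c2[nH]ccc3-c2nc(n3)-c2ccccc2)cc1.c1[cH:1][c:3](C)[nH:5]c1.[O-]P(Oc1ccccc1)(Oc1ccccc1)=O>>c1cc(ccc1[C@:9]([C@H:1]1C=C[NH+:5]=[C:3]1C)([NH:8]c1[nH]ccc2-c1nc(n2)-c1ccccc1)C)F.O=P([O-])(Oc1ccccc1)Oc1ccccc1`. The forecaster reasoned that the pyrrole ring would act as a neutral nucleophile through C1 and attack C9. What happens here is an addition of an indole or pyrrole to an iminium ion, with a phosphate beside both.

What can be read off the drawing with certainty? C9 carries a methyl group, a fluorophenyl ring and N8. C3 carries a methyl group and is bonded to C1 and N5. On the product side, C9-C1 is a new bond, C9-N8 drops to a single bond, C1-C3 turns into a single bond, and C3-N5 becomes double. The diphenyl phosphate stands on both sides of the arrow.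

What would make this addition hard? The forecaster reasoned that C9 would become a quaternary centre at some cost. It thought that attack at C1 would be intrinsically less favourable than attack next to the ring nitrogen. It reasoned that the methyl group on C3 should help to carry the developing positive charge. The pyrrole ring was expected to lose its aromatic character. The fluorophenyl ring and the heteroaryl amine should both donate into the iminium and weaken it as an electrophile. The forecaster assumed that the phosphate would bind tightly to the proton on N8 and stabilise the reactants. It argued that the phosphate could shift toward the proton on N5 and compensate in part. The forecaster inferred that these opposing effects would fix the height of the barrier. It judged that the substituents on C9 would place the forming C9-C1 bond between a loose contact and a full single bond.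

What kind of numbers can test this? The structures and energies were obtained with OrbMol v2 (a neural network potential). For all that comes next, the scale is gas-phase electronic energy, from the minimum at the start of the path, unless noted; at the start of the path the molecules lie together as one complex.

How high does the barrier lie? The computation finds a 13.7 kcal/mol barrier. The blind forecast of 16.0 kcal/mol for the barrier lies 2.3 kcal/mol over the calculated value. The path began from one starting conformer.

How do the two sides compare in energy? Next comes a reaction energy of 6.0 kcal/mol between the path's two minima, the products staying together as an ion pair.

How far have the four bonds changed at the transition state? Wiberg bond orders are those of GFN2-xTB. The computed structure shows C9-C1 with a bond order of 0.35 in the transition structure and C9-N8 with a bond order of 1.29. Inside the ring it has C1-C3 with a bond order of 1.25 and C3-N5 with a bond order of 1.40.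

One question remains, the length of the new bond. The geometries show C9-C1 of length 1.58 Å at the path's product end and C9-C1 measuring 2.11 Å at the saddle. The forecast of 2.05 Å for C9-C1 is 0.06 Å shorter than the calculated value. The potential approximates ωB97M-V/def2-TZVPD. A shift fitted to DFT on like steps raised the energy of the saddle point by four tenths of a kcal/mol.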